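`FC(F)(F)c1ccc(/[CH:2]=[CH:4]/[CH2:7][SiH3:9])cc1>>FC(F)(F)c1ccc([C@@H:2]([CH:4]=[CH2:7])[SiH3:9])cc1`

`c1ccc(C/[CH:2]=[CH:4]/[CH2:7][SiH3:9])cc1>>c1ccc(C[C@@H:2]([SiH3:9])[CH:4]=[CH2:7])cc1`

Read from left to right, both reactions drawn here are of one class: each is a 1,3-silyl shift of an allylsilane.

The single change between the two structures is the group on C2. The 4-(trifluoromethyl)phenyl member carries a benzene ring bonded directly to C2, with the trifluoromethyl group para to that bond; the benzyl member carries a methylene carbon that links C2 to an unsubstituted phenyl ring. In both members this group stands on an atom that gains a bond in the reaction. Each reactant is an open-chain allylsilane: C2 and C4 are joined by a double bond drawn trans, C4 is bonded to the methylene carbon C7, and C7 bears the silyl group, whose silicon is Si9. In both members Si9-C2 forms and Si9-C7 breaks. C4-C2 drops to a single bond, and C7-C4 rises to a double bond. Each product is again an allylsilane, with a terminal vinyl group made up of C4 and C7 on C2. C2 then bears four different substituents: the silyl group, the vinyl group, a hydrogen and the group of the member. It is a stereocentre, drawn with one configuration in each product.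

A barrier means, for both members, the height above the reactant at its lowest located minimum; the numbers compared are barriers at B3LYP-D3(BJ)/def2-SVP in the gas phase; both kinds of energy rest on the geometries computed at B3LYP-D3(BJ)/def2-SVP, and the harmonic frequencies are computed there too; no lower barrier is named where the two lie within 1.0 kcal/mol; for the free energies every molecule counts as an ideal gas at 1 atm and 298.15 K.

In electronic energy the calculation gives 47.5 kcal/mol for the 4-(trifluoromethyl)phenyl member and 50.2 kcal/mol for the benzyl member; between the two lies a gap of 2.7 kcal/mol, the 4-(trifluoromethyl)phenyl member being the lower.

In free energy the barrier is 48.1 kcal/mol for the 4-(trifluoromethyl)phenyl member and 50.9 kcal/mol for the benzyl member; the 4-(trifluoromethyl)phenyl member's is the lower by 2.8 kcal/mol.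

With the change of the kind of energy the 4-(trifluoromethyl)phenyl member's barrier moves by +0.6 kcal/mol and the benzyl member's by +0.7 kcal/mol: the gap (the benzyl member's barrier less the 4-(trifluoromethyl)phenyl member's) goes from +2.7 kcal/mol to +2.8 kcal/mol and so moves by 0.1 kcal/mol.

Across 257 counted pairs of 198 reactions in this class, 0.4 kcal/mol is the median size of a barrier's move and 0.3 kcal/mol that of a gap's; eight of ten gaps move by 0.6 kcal/mol or less; among the 166 pairs with a called gap in electronic energy the order is the same in free energy for 153, the other way round for none and too close to call for 13; this pair is one of those counted.

Should a further pair of this class come up, the estimate of the gap in free energy is the gap in electronic energy, to within 0.6 kcal/mol in eight cases of ten; against a gap's 0.3 kcal/mol, a barrier's own median move is 0.4 kcal/mol: more, but not twice as much; none of these numbers says how accurate the harmonic treatment is.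

The gap of this pair moves by 0.1 kcal/mol, which lies within the 0.6 kcal/mol that covers eight cases of ten; and the order stands: the lower barrier is the 4-(trifluoromethyl)phenyl member's in electronic energy and in free energy.

How often such an estimate holds was counted on some computed cases of the class; for further cases it may hold less often.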